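`C[C:9](=O)[O:2]/[CH:8]=[C:3](/Oc1ccccc1)[C:5](C)=[O:1]>>C[C:9](=O)[O:1]/[C:5](C)=[C:3](/Oc1ccccc1)[CH:8]=[O:2]`

`CC(C)C/[C:3](=[CH:8]/[O:2][C:9](C)=O)[C:5](C)=[O:1]>>CC(C)C/[C:3]([CH:8]=[O:2])=[C:5](\C)[O:1][C:9](C)=O`

The two reactions drawn here belong to one class: read from left to right, each is a 1,5-shift of an acyl group between the two oxygens of an enol ester of a 1,3-dicarbonyl compound.

Same in both: the reacting chain O1, C5, C3, C8, O2, plus the acetyl group whose carbonyl carbon is C9. Each reactant is an enol acetate: C8 carries one hydrogen and the acetate oxygen O2, and is double-bonded to C3. C3 is also bonded to C5, the carbonyl carbon of a methyl ketone, with O1 as its oxygen. Bond changes, same labels for both: O1-C9 forms and O2-C9 breaks. C9 keeps its methyl group and its own carbonyl oxygen. Along the chain, C8-O2 rises to a double bond, C3-C8 drops to a single bond, C5-C3 rises to a double bond, and O1-C5 drops to a single bond.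

The one group that differs sits on C3. In the phenoxy member it is a phenoxy group, joined to C3 through its oxygen, with a phenyl ring on that oxygen. In the isobutyl member it is an isobutyl group, joined to C3 through a methylene carbon, which is bonded to a carbon carrying two methyl groups. C3 is the middle atom of the chain: it is in neither O1-C9 nor O2-C9, and it is bonded to C5 and C8, the two carbons that carry O1 and O2.

Products: each is again an enol acetate, now with the acetate on O1 at C5, which keeps its methyl group. C8 is an aldehyde carbon with O2 as its oxygen, and the group on C3 stays in place.

Gaps of 1.0 kcal/mol or less are left uncalled; each structure is the one optimised at B3LYP-D3(BJ)/def2-SVP, whatever the level of its energy; the zero of both barriers is the reactant at its lowest located minimum; all barriers here are electronic energies in the gas phase.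

The barriers at B3LYP-D3(BJ)/def2-SVP are 14.6 kcal/mol for the phenoxy member and 16.6 kcal/mol for the isobutyl member; the phenoxy member's is the lower by 2.0 kcal/mol.

The phenoxy member comes to a barrier of 14.4 kcal/mol at B3LYP-D3(BJ)/def2-TZVP, the isobutyl member to one of 17.4 kcal/mol; the gap is 3.0 kcal/mol, and the lower barrier is the phenoxy member's.

The barriers move by -0.2 kcal/mol for the phenoxy member and by +0.8 kcal/mol for the isobutyl member between B3LYP-D3(BJ)/def2-SVP and B3LYP-D3(BJ)/def2-TZVP; taken as the isobutyl member's barrier less the phenoxy member's, the gap is +2.0 kcal/mol at B3LYP-D3(BJ)/def2-SVP and +3.0 kcal/mol at B3LYP-D3(BJ)/def2-TZVP, a move of 1.0 kcal/mol.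

Across 311 counted pairs of 235 reactions in this class, the same change of level moves a barrier by 0.3 kcal/mol in the median and a pair's gap by 0.3 kcal/mol, sizes without sign; eight of ten gaps move by 0.7 kcal/mol or less; where the gap is called at B3LYP-D3(BJ)/def2-SVP, in 175 pairs, the order holds at B3LYP-D3(BJ)/def2-TZVP in 144, turns in none and is too close to call in 31; the count holds this pair too.

When a further pair of the class is taken up, the gap at B3LYP-D3(BJ)/def2-SVP carries over to B3LYP-D3(BJ)/def2-TZVP as it is, within 0.7 kcal/mol in eight cases of ten; a single barrier moves no further here than a gap: 0.3 kcal/mol in the median against 0.3 kcal/mol; none of these numbers says how accurate either level is.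

For this pair the gap's move is 1.0 kcal/mol: beyond the 0.7 kcal/mol of eight in ten; and the order stands: the lower barrier is the phenoxy member's at B3LYP-D3(BJ)/def2-SVP and at B3LYP-D3(BJ)/def2-TZVP.

How often such an estimate holds was counted on some computed cases of the class; for further cases it may hold less often.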